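`CC(C)c1ccccc1[C:4]1=[CH:3][C:7](=[O:1])[C:10](=[O:8])[O:9]1`

A: C10 carries the carbonyl oxygen O8 and stands between the ring oxygen O9 and C7. C7 carries the carbonyl oxygen O1 and is bonded to C3, the one ring carbon with a hydrogen. C4 is bonded to C3 and O9, and it bears the aryl ring, whose isopropyl group stands next to the point of attachment. The reaction as drawn is `CC(C)c1ccccc1[C:4]1=[CH:3][C:7](=[O:1])[C:10](=[O:8])[O:9]1>>CC(C)c1ccccc1[C:4]([CH:3]=[C:7]=[O:1])=[O:9].[C-:10]#[O+:8]`.

B: Which bonds does the drawing make break?

A: Two bonds break, O9-C10 and C10-C7, and C10 leaves with O8. As drawn, from left to right, this step is a loss of carbon monoxide from a furan-2,3-dione to an alpha-oxoketene.

B: What would one expect from the structures alone, before any numbers?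

A: The forecaster expected C10-C7 to stretch first because two electron-deficient carbonyl carbons would make a weak bond. The forecaster argued that the ester-like link between O9 and O8 would make O9-C10 resist cleavage until the departing carbon had nearly become carbon monoxide. The forecaster pictured one continuous stage with a single transition state and no intermediate. The forecaster concluded that the transition state should lie past the midpoint toward the products, because the unfolding toward the ketene would be completed only after the first bond was largely gone. The forecaster guessed a figure for the barrier as well.

B: Then let us follow the path. On what terms do we read it?

A: Energies are given in electronic energy at B3LYP-D3(BJ)/def2-SVP in the gas phase, unless something else is named, and a barrier is counted from the minimum at the reactant end of the path. The bond orders are of Wiberg's kind, in the IAO basis.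

B: Take the two bonds that break, O9-C10 and C10-C7. Where do they stand at the foot of the climb?

A: At 1% of the stretch of the path in which the bonds change the electronic energy at B3LYP-D3(BJ)/def2-SVP in the gas phase is 5.2 kcal/mol above the minimum at the reactant end of the path, with O9-C10 at 1.47 Å (bond order 0.89), C10-C7 at 1.62 Å (0.83).

B: Where does the transition state lie?

A: The transition state comes at 48% of the stretch of the path in which the bonds change. The blind forecast that the transition state would be late holds: judged by how far the bond changes have come, the transition state is late.

B: How high is it?

A: The calculation finds a barrier in electronic energy above the minimum at the reactant end of the path at B3LYP-D3(BJ)/def2-SVP in the gas phase that comes to 27.7 kcal/mol. Beside it stands a barrier in electronic energy above the minimum at the reactant end of the path at ωB97M-V/def2-TZVP//B3LYP-D3(BJ)/def2-SVP in the gas phase that comes to 27.4 kcal/mol. The blind forecast of 31.0 kcal/mol for the barrier in electronic energy above the minimum at the reactant end of the path at B3LYP-D3(BJ)/def2-SVP in the gas phase was 3.3 kcal/mol too high.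

B: Do the two bonds change together or one after the other?

A: The blind forecast that C10-C7 would change before O9-C10 along the path does not hold: along the path O9-C10 changes before C10-C7. O9-C10 reaches half of its change at 26% of the stretch of the path in which the bonds change, and C10-C7 reaches half of its change at 42% of that stretch. O9-C10 is further along than C10-C7 at the transition state.

B: In how many stages do the bonds change?

A: The blind forecast that the path would run in one stage holds: along the path the bonds change in one stage.

B: Which point comes next for O9-C10 and C10-C7?

A: At 76% of the stretch of the path in which the bonds change the electronic energy at B3LYP-D3(BJ)/def2-SVP in the gas phase is 25.0 kcal/mol above the minimum at the reactant end of the path, with O9-C10 at 2.31 Å (bond order 0.12), C10-C7 at 2.44 Å (0.12). The point at 76% of that stretch is not the path's end: its energy stands 7.4 kcal/mol above the minimum at the product end of the path. The step has a reaction energy of 17.6 kcal/mol in electronic energy between the minima at the two ends of the path at B3LYP-D3(BJ)/def2-SVP in the gas phase.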